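Groups beside the moving bond come first in these notes, and they all sit on this benzimidazole joined to a pyrazole: `c1([cH:5]cc(cc1)Br)-[c:2]1nn([cH:1][c:4]1-[c:7]1[n:3]c2ccccc2[n:10]1[CH2:9]C#C)-c1ccccc1`. Around C7-C4, N10 bears a methylene carbon, N3 is bare, C2 bears an aryl ring and C1 bears a hydrogen. The methylene C9 carries an alkyne, which makes the group on N10 a propargyl group, and the aryl ring on C2 is a bromophenyl ring with H5 on a carbon beside its point of attachment. The moving part is C7-C4, which joins the imidazole ring of the benzimidazole to the pyrazole, both of them five-membered rings. No bond forms or breaks: this is the passage of two linked aromatic rings through a common plane. In the flat form N10 lines up with C1, and N3 with C2. OrbMol v2 (a neural network potential) supplied the energies and structures.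

The forecaster began from the two five-membered rings, whose wide outer angles splay the substituents apart and leave the flat form far less crowded than in a bond between two six-membered rings. The main clash was placed between the propargyl methylene and H1, and it was judged mild, with the methylene free to turn, straddle the contact and point the alkyne out of the plane. On the far side, N3 offered only its lone pair to the already twisted bromophenyl ring, a contact judged cheap and perhaps slightly helpful. Conjugation between the electron-rich pyrazole and the imidazole part was taken to favour flatness and to offset much of the methylene strain. A moderately twisted minimum followed from that balance, keeping some overlap while easing the contact with H1. The flat form was then placed only a little above the minimum, its barrier set by the methylene contact and partly repaid by regained conjugation.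

Now the calculated path, geometry first. The angle between the two ring planes moves from about 60° through 15° at the transition state to about 45°. The dihedral angle N10-C7-C4-C2 measures 162° at the transition state. Where N10 passes C1, H9···H1 closes to 2.06 Å in the transition state. At the transition state, where N3 meets C2, N3···H5 is down to 2.57 Å. A turn about C9-N10 comes with the motion. The potential imitates ωB97M-V with def2-TZVPD. C7-C4 stays at 1.46 Å throughout. The angle C7-C4-C2 reads 128° in the transition structure, against 129° in the first minimum and 129° in the second minimum.

Energies next. Numbers mean gas-phase electronic energy, counted from the first minimum. The path crosses a saddle point 6.5 kcal/mol above the start. The barrier belongs to a single initial conformer. The second minimum sits 2.7 kcal/mol above the first. The profile also holds a return barrier of 3.8 kcal/mol.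

Now the scorecard for the forecast. The guess for the barrier, 2.5 kcal/mol, proved 4.0 kcal/mol too low. The guess for the twist at the start, 35°, lay about 25° too narrow. One last note for the file. A second flat form, N10 beside C2, was left out.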